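Look at the drawing with me, and begin with what sits on the reacting atoms: `Cl[C:3]1=[CH:9][CH:1]=[CH:8]C1.c1coc(C[CH:6]=[O:2])n1>>Cl[C@:3]12C[C@H:8]([CH:1]=[CH:9]1)[O:2][C@@H:6]2Cc1ncco1`. In the chlorinated diene `Cl[C:3]1=[CH:9][CH:1]=[CH:8]C1`, C3 carries the chlorine and C8 carries a hydrogen. The other molecule, `[O:2]=[CH:6]Cc1ncco1`, is an aldehyde: C6 is double-bonded to O2, and it carries a hydrogen and a methylene. On that methylene hangs an oxazol-2-yl ring. Now swap that ring for a difluoromethyl group and you have `[O:2]=[CH:6]CC(F)F`, which meets the same diene. Where does the change sit? On no reacting atom: the varied group stands one atom away from C6, with the methylene between them.

What happens to the reacting atoms? C3-C6 forms and C8-O2 forms, in both members. C6-O2 drops to a single bond, C3-C9 drops to a single bond, C1-C8 drops to a single bond, and C9-C1 rises to a double bond. The reacting atoms form a ring of six atoms at the transition state, endo in both members.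

What would you forecast from the structures alone? The forecaster reasoned that the aldehyde would be the electron-poor component and that a more electrophilic C6 should mean a lower barrier. The forecaster thought the difluoromethyl group would pull on C6 by induction, and it judged that pull to be attenuated by the distance. It expected the oxazol-2-yl ring to withdraw somewhat more weakly, and it pictured that flat ring lying across the diene with attractive dispersion. The forecaster judged such contact to be worth more than the inductive edge of the difluoromethyl group. It expected the oxazol-2-yl member to have the lower barrier, and it expected that inductive edge to keep the margin modest.

Unless the sentence names something else, read every energy as electronic energy at ωB97M-V/def2-TZVP on geometries from B3LYP-D3(BJ)/def2-SVP in the gas phase and every barrier as measured from the separated molecules. The blind forecast that the oxazol-2-yl member would have the lower barrier holds: the barrier in electronic energy above the separated molecules at ωB97M-V/def2-TZVP//B3LYP-D3(BJ)/def2-SVP in the gas phase for the oxazol-2-yl member, 16.3 kcal/mol, is lower than that for the difluoromethyl member, 18.5 kcal/mol. As for the size of the gap, the blind forecast of 1.5 kcal/mol for the gap by which the oxazol-2-yl member would lie below the other, both barriers taken in electronic energy above the separated molecules at ωB97M-V/def2-TZVP//B3LYP-D3(BJ)/def2-SVP in the gas phase, came out 0.7 kcal/mol too small, which counts as a hit.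

In the calculation, with the group on the methylene changed and all else kept, the barrier in electronic energy above the separated molecules at ωB97M-V/def2-TZVP//B3LYP-D3(BJ)/def2-SVP in the gas phase of the oxazol-2-yl member lies 2.2 kcal/mol below that of the difluoromethyl member.

Now go to the two transition states. The varied group hangs on the methylene at C6. The bond to ask about is C3-C6, then C8-O2, and then the charges on C3, C8, C6 and O2. The charges are IAO charges and the bond orders are of Wiberg's kind, in the IAO basis, at B3LYP-D3(BJ)/def2-SVP. How far has each bond come in the two members, and what charge sits on each atom? The two members are about the same in the share of its change in bond order that C3-C6 has made, the share of its change in bond order that C8-O2 has made, the charge on C3, the charge on C8, the charge on C6 and the charge on O2, all at the transition state.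

Where does the saddle point sit along the path? The transition state is central in both members. And where does the step end? The reaction energy in electronic energy between the separate, relaxed molecules of the two sides at ωB97M-V/def2-TZVP//B3LYP-D3(BJ)/def2-SVP in the gas phase for the difluoromethyl member, -15.2 kcal/mol, and that for the oxazol-2-yl member, -15.0 kcal/mol, are about the same.

One question remains: what do the barriers look like at the geometry's own level? The barrier in electronic energy above the separated molecules at B3LYP-D3(BJ)/def2-SVP in the gas phase for the difluoromethyl member, 13.5 kcal/mol, is higher than that for the oxazol-2-yl member, 12.0 kcal/mol.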